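A: For `Cc1c[o+][c-:3][n:1]1[C:9]#N>>Cc1co[c:3]([C:9]#N)[n:1]1`, which bonds have to be made and broken, and how far does the barrier of this step depend on the kind of calculation?

B: What changes in this step is this: a carbon-carbon bond forms and a carbon-nitrogen bond breaks; the class of this step holds steps that start from one molecule, taken from a public data set and computed anew, that share one pattern of such changes with it. Of a structure only the changing bonds, and which of them have an atom in common, decide on membership; 10 non-hydrogen atoms is the largest member's size.

C3-C9 is the bond to be made and N1-C9 the bond to be broken, and C9, the carbon of the cyano group, is the atom they share. The reactant is built on one five-membered ring: N1, C3, a ring oxygen, a ring carbon bearing one hydrogen, and a ring carbon bearing the methyl group. N1 is joined to C3, to the methyl-bearing carbon and to C9. C3 stands between N1 and the ring oxygen and carries no substituent. The drawing puts a formal plus charge on the ring oxygen and a formal minus charge on C3, and the molecule as a whole is neutral. C3, N1 and C9 are the reacting atoms, and at the saddle point they form a ring of three atoms. The product is an oxazole with no formal charges: C3 now bears the cyano group through the new bond C3-C9, and N1 bears no substituent.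

On geometries from B3LYP-D3(BJ)/def2-SVP throughout: electronic energies in the gas phase, with barriers from the minimum at the reactant end of the path. At B3LYP/def2-SVP this step's barrier is 42.0 kcal/mol, at B3LYP-D3(BJ)/def2-SVP 42.3 kcal/mol: a move by +0.3 kcal/mol. The class's own record, 155 steps computed alike: a median move of +0.3 kcal/mol, eight of ten from -0.3 kcal/mol to +0.8 kcal/mol: this step lies inside that span. The class's median move, +0.3 kcal/mol, is small: what counts on a next step of this class computed alike is the allowance: the barrier at B3LYP/def2-SVP with the median added came within 0.6 kcal/mol of the barrier at B3LYP-D3(BJ)/def2-SVP in eight of ten or more of these steps. With nothing added this step's barriers at B3LYP/def2-SVP and at B3LYP-D3(BJ)/def2-SVP lie 0.3 kcal/mol apart; adding the median gives 42.3 kcal/mol and leaves 0.0 kcal/mol: within the allowance. The 155 steps counted include this step.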